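In what order do the bonds of this step change, and how high is the barrier they have to cross?

The step as drawn is `C[C:2](C)=[O+:5][O-:3].CC(C)CC[NH2:6]>>CC(C)CC[NH:6][C:2](C)(C)[O:5][OH:3]`. The step drawn here, read from left to right, is an addition of an N-H bond across a carbonyl oxide. Partner A is `C[C:2](C)=[O+:5][O-:3]`, which bears C2, O3 and O5, and partner B is `CC(C)CC[NH2:6]`, which bears N6 and H6.

Begin with the drawing. In partner A, C2 carries two methyl groups and a double bond to O5. O5 bears a formal positive charge and is joined to O3, which bears a formal negative charge. In partner B, N6 carries a branched alkyl chain and two hydrogens, and H6 is one of those two. In the product, C2 has four single bonds, to its two methyl groups, to O5 and to N6, and O3 carries the former H6. Both formal charges are gone from the drawing. Two bonds form, C2-N6 and O3-H6, and one breaks, N6-H6. C2-O5 drops to a single bond.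

Three questions are open from these structures. Does H6 move while nitrogen attaches to carbon, or does one event wait for the other? Which partner supplies electrons? What does it cost to bend each partner into shape?

Turn to the saddle point, which has a single imaginary frequency of 186i cm-1. The optimised structure has lengths of 2.15 Å for C2-N6 and 1.93 Å for O3-H6 and 1.04 Å for N6-H6 at the transition state. At the ends of the path the calculation has N6-H6 measuring 1.03 Å at the reactant end of the path, C2-N6 measuring 1.46 Å at the product end of the path and O3-H6 measuring 0.99 Å.

How far has each bond come? By bond order is meant the Wiberg bond order in the IAO basis, by charge the IAO charge, at B3LYP-D3(BJ)/def2-SVP. On that measure, C2-N6 stands at 29% of its change in bond order at the transition state, O3-H6 stands at 6% of its change in bond order, and N6-H6 stands at 7% of its change in bond order. Along the path O3-H6 lags behind C2-N6, and along the path O3-H6 and N6-H6 change together. The path runs in one stage.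

Where on the path does this saddle point lie? The three forming and breaking bonds have made 14% of their change in bond order on average at the transition state, and this is an early transition state.

Which partner supplies the electrons? At the saddle point, partner B has given up 0.17 e of charge at the transition state, and partner A has taken up 0.17 e of charge at the transition state. On the orbital side, the gap from the HOMO of partner B to the LUMO of partner A at B3LYP-D3(BJ)/def2-SVP, 4.7 eV, is smaller than the gap from the HOMO of partner A to the LUMO of partner B at B3LYP-D3(BJ)/def2-SVP, 7.2 eV.

Now the energies. What follows is electronic energy at ωB97M-V/def2-TZVP on geometries from B3LYP-D3(BJ)/def2-SVP in the gas phase, with each barrier counted from the complex of the two partners, wherever nothing else is named. For the cost of bending the partners into shape, the electronic distortion energy of partner B at B3LYP-D3(BJ)/def2-SVP in the gas phase, 1.2 kcal/mol, is smaller than that of partner A, 11.6 kcal/mol. Set against this cost stands an electronic interaction energy of -23.7 kcal/mol between the two distorted partners at the transition state at B3LYP-D3(BJ)/def2-SVP in the gas phase.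

How high is the barrier? The calculation gives a 3.6 kcal/mol barrier above the complex of the two partners, in electronic energy at ωB97M-V/def2-TZVP//B3LYP-D3(BJ)/def2-SVP in the gas phase.

Where does the step end? It closes with a -33.8 kcal/mol reaction energy between the minima at the two ends of the path, in electronic energy at ωB97M-V/def2-TZVP//B3LYP-D3(BJ)/def2-SVP in the gas phase.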